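Take the drawing first: `C[c:5]1[n:8][n:6][cH:3][n:4][n:11]1.C[Se][CH:2]=[CH2:1]>>C[Se][C@H:2]1[C@H:3]2[N:6]=[N:8][C@:5](C)([N:11]=[N:4]2)[CH2:1]1`. The ring of `C[c:5]1[n:8][n:6][cH:3][n:4][n:11]1` holds four nitrogens and two carbons. C5 bears a methyl group and C3 a hydrogen; on the alkene, C2 bears the methylselanyl group and C1 is a bare methylene end. Each ring carbon stands between two nitrogens: C3 between N4 and N6, C5 between N8 and N11. Which bonds have to change? C5-C1 forms, C3-C2 forms, C1-C2 drops to a single bond, and N8-N6 and N11-N4 each rise to a double bond.

As drawn, from left to right, this step is a Diels-Alder reaction of an azine with an alkene.

What should such a step cost? The forecaster reasoned that a donor on the alkene meeting an electron-poor ring should lower the barrier against a simple alkene. It expected the methyl group on C5 and the selenium substituent to raise it a little. And what should the step release? The forecaster reasoned that two strong new bonds should replace the alkene's double bond and the weak stabilization of the ring. It expected the bicyclic product to give part of that gain back.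

Before any energy can mean anything, the terms need fixing: energies are given in electronic energy at ωB97M-V/def2-TZVP//B3LYP-D3(BJ)/def2-SVP in the gas phase, unless something else is named, and a barrier is counted from the separated molecules. How high is the climb? The calculation arrives at a barrier of 14.5 kcal/mol in electronic energy above the separated molecules at ωB97M-V/def2-TZVP//B3LYP-D3(BJ)/def2-SVP in the gas phase. As for that height, the blind forecast of 17.0 kcal/mol for the barrier in electronic energy above the separated molecules at ωB97M-V/def2-TZVP//B3LYP-D3(BJ)/def2-SVP in the gas phase lies 2.5 kcal/mol over the calculated value.

Counted from where, though? The two partners also form a complex, and that minimum is a starting point of its own, with a barrier of 20.4 kcal/mol in electronic energy above the complex of the two partners at ωB97M-V/def2-TZVP//B3LYP-D3(BJ)/def2-SVP in the gas phase. How far apart do the two zeros lie? Counted from the complex of the two partners the barrier in electronic energy at B3LYP-D3(BJ)/def2-SVP in the gas phase is 8.3 kcal/mol higher than counted from the separated molecules. The depth of the complex is no sharp number here: in a double-zeta basis close partners borrow each other's basis functions, and that lowers both the complex and the transition state by a few kcal/mol against the separated molecules.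

The next thing to ask is what a change of method does to the same saddle point. Keeping the structures of the saddle point and of the minima on both sides as B3LYP-D3(BJ)/def2-SVP gave them, the barrier in electronic energy above the separated molecules in the gas phase is 9.8 kcal/mol at B3LYP-D3(BJ)/def2-SVP, 10.3 kcal/mol at M06-2X/6-31G(d), 14.2 kcal/mol at M06-2X/def2-TZVP, 6.4 kcal/mol at PBE0-D3(BJ)/def2-SVP and 14.5 kcal/mol at ωB97M-V/def2-TZVP. Each shift can be checked on its own. Going from B3LYP-D3(BJ)/def2-SVP to M06-2X/6-31G(d)//B3LYP-D3(BJ)/def2-SVP, in electronic energy in the gas phase, moves the barrier, counted from the separated molecules, by 0.4 kcal/mol, which counts as about the same. Going from B3LYP-D3(BJ)/def2-SVP to M06-2X/def2-TZVP//B3LYP-D3(BJ)/def2-SVP, in electronic energy in the gas phase, raises the barrier, counted from the separated molecules, by 4.4 kcal/mol. Going from B3LYP-D3(BJ)/def2-SVP to PBE0-D3(BJ)/def2-SVP//B3LYP-D3(BJ)/def2-SVP, in electronic energy in the gas phase, lowers the barrier, counted from the separated molecules, by 3.4 kcal/mol.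

One question on the barrier remains: what does a surrounding continuum do? Going from the gas phase to a conductor-like polarizable continuum model of toluene at B3LYP-D3(BJ)/def2-SVP, in electronic energy, moves the barrier, counted from the separated molecules, by 0.0 kcal/mol, which counts as about the same, while going from the gas phase to the SMD (solvation model based on density) continuum model of toluene at B3LYP-D3(BJ)/def2-SVP, in electronic energy, raises the barrier, counted from the separated molecules, by 2.0 kcal/mol. Going from the gas phase to a conductor-like polarizable continuum model of acetonitrile at B3LYP-D3(BJ)/def2-SVP, in electronic energy, moves the barrier, counted from the separated molecules, by 0.3 kcal/mol, which counts as about the same, while going from the gas phase to the SMD (solvation model based on density) continuum model of acetonitrile at B3LYP-D3(BJ)/def2-SVP, in electronic energy, moves the barrier, counted from the separated molecules, by 0.7 kcal/mol, which counts as about the same.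

Where does the step lead? The step closes with a reaction energy of -25.0 kcal/mol in electronic energy between the separate, relaxed molecules of the two sides at ωB97M-V/def2-TZVP//B3LYP-D3(BJ)/def2-SVP in the gas phase. The blind forecast of -27.0 kcal/mol for the reaction energy in electronic energy between the separate, relaxed molecules of the two sides at ωB97M-V/def2-TZVP//B3LYP-D3(BJ)/def2-SVP in the gas phase lies 2.0 kcal/mol under the calculated value and counts as a hit. The path carries a reaction energy of -19.1 kcal/mol in electronic energy between the minima at the two ends of the path at ωB97M-V/def2-TZVP//B3LYP-D3(BJ)/def2-SVP in the gas phase. Its ends also show a reaction energy of -13.9 kcal/mol in electronic energy between the minima at the two ends of the path at B3LYP-D3(BJ)/def2-SVP in the gas phase.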